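`C=[CH:8][C:9](=O)[O:5][C:6](=O)CN`

A ring of four reacting atoms, C6, C8, C9 and O5, stands at the saddle point of this reaction: `C=[CH:8][C:9](=O)[O:5][C:6](=O)CN>>C=[CH:8][C:6](=O)CN.O=[C:9]=[O:5]`. The steps classed with this one are steps that start from one molecule, taken from two public data sets and computed anew; they share one pattern of bonds with it: a carbon-carbon bond forms, a carbon-carbon bond breaks, a carbon-oxygen bond breaks and a carbon-oxygen single bond becomes a double bond. In the steps of one class the same bonds change and the same ones share an atom; the members have at most 10 non-hydrogen atoms. The reactant `C=[CH:8][C:9](=O)[O:5][C:6](=O)CN` is a mixed anhydride of two carboxylic acids, propenoic acid and aminoacetic acid, with O5 as the oxygen bridge between the two carbonyl carbons, C9 and C6. C9 is the carbonyl carbon of the propenoyl half: it bears a doubly bonded oxygen, O5 and the vinyl group, joined through C8. C8 is the inner carbon of that vinyl group; it bears one hydrogen, C9 and a double bond to a terminal methylene. C6 is the carbonyl carbon of the aminoacetyl half: it bears a doubly bonded oxygen, O5 and a methylene that carries a primary amino group. In the step, C9-C8 breaks and C6-C8 forms. C6-O5 breaks, and C9-O5 rises to a double bond. The new bond C6-C8 makes `C=[CH:8][C:6](=O)CN` a ketone, with C6 now bearing C8, its carbonyl oxygen and the aminomethyl group. C9 now bears two doubly bonded oxygens, O5 and its carbonyl oxygen, in the second product, carbon dioxide, `O=C=O`. B3LYP-D3(BJ)/def2-SVP for energies, geometries and harmonic frequencies alike, an ideal gas at 298.15 K and 1 atm; in this class one molecule passes through the saddle point, and barriers count from the minimum at the reactant end of the path. From electronic to Gibbs free energy a barrier adds three changes: zero-point energy, thermal enthalpy, and entropy times minus the temperature. In free energy the barrier of this step reads 50.4 kcal/mol, in electronic energy 51.5 kcal/mol: they differ by the correction, -1.1 kcal/mol. Among 101 steps of this class the correction runs from -4.7 kcal/mol to -1.3 kcal/mol in four cases of five, with -2.6 kcal/mol as its median; the step told here lies over that range. With 2.6 kcal/mol taken off, the electronic barrier met the barrier in free energy within 2.1 kcal/mol in at least four of five counted steps; the same serves for a further step of the class. Here: 48.9 kcal/mol with the median correction, 50.4 kcal/mol by the calculation: 1.5 kcal/mol apart, inside the margin; the margin is the longer of that range's two sides from the median, so a step beyond the end nearer the median can still lie inside it.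

How often such an estimate holds was counted on some computed cases of the class; for further cases it may hold less often.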